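`C[C:9]([C:5](=O)[OH:3])=[CH2:7]`

The structures as drawn set out the case. C9 carries a methyl group and stands between two carbons that take part: C5, the carbon of a carboxyl group, and C7, the methylene end of a carbon-carbon double bond. C5 holds a carbonyl oxygen and the hydroxyl oxygen O3. The reaction as drawn is `C[C:9]([C:5](=O)[OH:3])=[CH2:7]>>C[C:9](=[C:5]=O)[CH2:7][OH:3]`. On the right, O3 sits on C7 in a hydroxymethyl group, and C5 is doubly bonded to both C9 and its own oxygen. O3 keeps its hydrogen on both sides. The methyl carbon stays joined to C9 and stands outside the bonds that change.

Four bonds do change. C7-O3 forms and C5-O3 breaks, while C9-C7 drops to a single bond and C5-C9 rises to a double bond. The oxygen thus passes from one end of the chain C5, C9, C7 to the other, and the reacting atoms form a ring of four atoms at the transition state.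

From these structures a forecaster drew several expectations. The forecaster reasoned that O3 would have nowhere to go but C7 once it left C5. It concluded that the path would run in one stage through a single transition state. The forecaster argued that poor overlap at both carbon ends of the four-membered ring would set the height of the barrier. The forecaster judged that the product would lie above the reactant, and it reasoned that the vinyl group would lose its conjugation with the carbonyl. The transition state should then be late and should look like the product. The forecaster also thought that C5-O3 would have to stretch before O3 could reach C7, so the change at C5 should run ahead of the change at C7.

Two conventions are needed to follow the path. Barriers are counted from the minimum at the reactant end of the path; unless something else is named they are given in electronic energy, in the gas phase, at B3LYP-D3(BJ)/def2-SVP. Likewise, by bond order is meant the Wiberg bond order in the IAO basis. The atoms to watch are O3 and its two carbon neighbours, C5 and C7.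

On the climb, at 26% of the stretch of the path in which the bonds change the electronic energy at B3LYP-D3(BJ)/def2-SVP in the gas phase is 38.8 kcal/mol above the minimum at the reactant end of the path, with C7-O3 at 2.22 Å (bond order 0.06), C5-O3 at 1.48 Å (0.88).

Where on the path does the energy peak? The transition state lies at 53% of the stretch of the path in which the bonds change. That saddle point carries a barrier in electronic energy above the minimum at the reactant end of the path at B3LYP-D3(BJ)/def2-SVP in the gas phase that comes to 67.9 kcal/mol. Beside it stands a barrier in electronic energy above the minimum at the reactant end of the path at ωB97M-V/def2-TZVP//B3LYP-D3(BJ)/def2-SVP in the gas phase that comes to 70.0 kcal/mol. On the height of the climb, the blind forecast of 58.0 kcal/mol for the barrier in electronic energy above the minimum at the reactant end of the path at B3LYP-D3(BJ)/def2-SVP in the gas phase came out 9.9 kcal/mol too low. Its place on the path settles a second matter: the blind forecast that the transition state would be late does not hold: judged by how far the bond changes have come, the transition state is central.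

How do the two bonds at O3 compare in their timing? C7-O3 is half changed at 53% of the stretch of the path in which the bonds change, and C5-O3 is half changed at 55% of that stretch. The blind forecast that C5-O3 would change before C7-O3 along the path stays open: the calculation does not settle it.

Does anything stand between the two ends of the path? The forecast that the path would run in one stage holds: the path has a single stage.

What remains is the far side of the saddle point, and the quantities to read there are the same distances and bond orders at O3. Further on, at 98% of the stretch of the path in which the bonds change the electronic energy at B3LYP-D3(BJ)/def2-SVP in the gas phase is 32.9 kcal/mol above the minimum at the reactant end of the path, with C7-O3 at 1.44 Å (bond order 0.95), C5-O3 at 2.21 Å (0.08). At 98% of that stretch the path is not yet at its end: the energy there lies 8.6 kcal/mol above the minimum at the product end of the path. The step as a whole comes with a reaction energy of 24.3 kcal/mol in electronic energy between the minima at the two ends of the path at B3LYP-D3(BJ)/def2-SVP in the gas phase.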